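`Cl[C:4]1=[CH:1][CH:11]=[CH:2][CH2:13][CH2:12]1.O=C1OC(=O)[CH:5]=[CH:7]1`

Which of H13-C7, H12-C5, H13-C13 and C12-H12 are made and which are broken in `Cl[C:4]1=[CH:1][CH:11]=[CH:2][CH2:13][CH2:12]1.O=C1OC(=O)[CH:5]=[CH:7]1>>Cl[c:4]1[cH:1][cH:11][cH:2][cH:13][cH:12]1.O=C1OC(=O)[CH2:5][CH2:7]1`? As drawn, from left to right, this step is a transfer of two hydrogens from a dihydroarene to an alkene, drawn as one step.

H13-C13 and C12-H12 break, and H13-C7 and H12-C5 form. H13 passes from C13 to C7, and H12 passes from C12 to C5.

What gives up the two hydrogens? The molecule `Cl[C:4]1=[CH:1][CH:11]=[CH:2][CH2:13][CH2:12]1` is a chlorinated cyclohexadiene, a six-membered carbon ring that runs C4, C1, C11, C2, C13, C12. C4-C1 and C11-C2 are drawn double, with the single bond C1-C11 between them. C13 and C12 are the two methylene carbons of the ring, bonded to each other, and each keeps one further hydrogen. C12 is bonded to C4, which bears the chlorine. C13 is bonded to C2, which bears a hydrogen.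

What takes the two hydrogens up? The molecule `O=C1[CH:7]=[CH:5]C(=O)O1` is maleic anhydride, a five-membered ring of two carbonyl carbons, one ring oxygen, C5 and C7. C5 and C7 are joined by a double bond. Each bears one hydrogen and is bonded to a carbonyl carbon.

What is new on the right? C7-C5 drops to a single bond, and C5 and C7 each bear two hydrogens in succinic anhydride, `O=C1CCC(=O)O1`. In the six-membered ring, C1-C11, C2-C13, C13-C12 and C12-C4 gain double-bond character, and C4-C1 and C11-C2 become bonds of the same benzene ring. That ring is chlorobenzene, `Cl[c:4]1[cH:1][cH:11][cH:2][cH:13][cH:12]1`, with the chlorine on C4 and one hydrogen on each other ring carbon.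

Both barriers are electronic energies in the gas phase, counted from the separated molecules, on geometries from B3LYP-D3(BJ)/def2-SVP. Between B3LYP-D3(BJ)/def2-SVP and ωB97M-V/def2-TZVP this step's barrier moves by +11.7 kcal/mol: from 18.3 kcal/mol to 30.0 kcal/mol. That move has a median of +11.4 kcal/mol in its class (33 steps computed alike) and runs from +10.8 kcal/mol to +11.9 kcal/mol in eight of ten: this step lies inside that span. A next step of this class computed alike: its barrier at B3LYP-D3(BJ)/def2-SVP plus the class's median, give or take 0.6 kcal/mol, is what to expect at ωB97M-V/def2-TZVP: it held in eight of ten or more of these steps. For this step too the sum came within the allowance: 29.7 kcal/mol, 0.3 kcal/mol from its barrier at ωB97M-V/def2-TZVP; with nothing added the two barriers lie 11.7 kcal/mol apart; this step is one of the 33 steps counted.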